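`C[SiH:6](C)[O:9]/[C:4](C(F)(F)F)=[CH:1]\[C:2](c1ccco1)=[O:8]>>C[SiH:6](C)[O:8]/[C:2](c1ccco1)=[CH:1]\[C:4](C(F)(F)F)=[O:9]`

`C[SiH:6](C)[O:9]/[C:4](C(F)(F)F)=[CH:1]\[C:2](C(F)F)=[O:8]>>C[SiH:6](C)[O:8]/[C:2](C(F)F)=[CH:1]\[C:4](C(F)(F)F)=[O:9]`

One class holds both reactions shown: taken from left to right as drawn, either one is a 1,5-shift of a silyl group between the two oxygens of a silyl enol ether of a 1,3-dicarbonyl compound.

The single change between the two structures is the group on C2: a 2-furyl group in the 2-furyl member, a difluoromethyl group in the difluoromethyl member. The left-hand side of each reaction is a silyl enol ether in which the dimethylsilyl group stands on O9, the oxygen on C4; C4 also bears a trifluoromethyl group, and C2 is a ketone carbon with O8 as its carbonyl oxygen. The right-hand side is the isomeric silyl enol ether: the dimethylsilyl group stands on O8, C2 is the enol carbon, and C4 is the ketone carbon with O9 as its carbonyl oxygen. The O8-Si6 bond is new on the right-hand side, and O9-Si6 is lost. C2-C1 rises to a double bond, and C4-O9 rises to a double bond. O8-C2 drops to a single bond, and C1-C4 drops to a single bond. On each side the changed group stands directly on C2, an atom whose bonds change: C2 belongs to both O8-C2 and C2-C1. O8 and C1 are the neighbours of C2 in these bonds. C1 separates C2 from C4, and O9 lies one bond beyond C4.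

At neither level is a structure relaxed again: reactants and products stand as optimised at B3LYP-D3(BJ)/def2-SVP; the four reaction energies are electronic energies, computed for the gas phase; a reaction energy is, for both members, the difference between the reactant and the product, each at its lowest located minimum, left-hand side subtracted from right-hand side; reaction energies are ranked with their signs, the more negative being the lower, and not ranked at 1.0 kcal/mol or less apart.

For the reaction energy at M06-2X/def2-TZVP the calculation returns 1.1 kcal/mol for the 2-furyl member and -0.2 kcal/mol for the difluoromethyl member: a difference of 1.3 kcal/mol, and the difluoromethyl member lies lower.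

The 2-furyl member's reaction energy at ωB97M-V/def2-TZVP amounts to 1.3 kcal/mol, the difluoromethyl member's to 0.0 kcal/mol; the two differ by 1.3 kcal/mol, with the difluoromethyl member the lower.

The difluoromethyl member's reaction energy less the 2-furyl member's equals the energy of an exchange on paper, in which the difluoromethyl member's reaction runs forwards and the 2-furyl member's backwards.

Putting ωB97M-V/def2-TZVP in place of M06-2X/def2-TZVP shifts the 2-furyl member's reaction energy by +0.2 kcal/mol and the difluoromethyl member's by +0.2 kcal/mol: the difference stays at -1.3 kcal/mol, the same to the tenth.

From 50 reactions of this class 41 pairs were formed and counted: a reaction energy shifts by 0.1 kcal/mol in the median, a difference by 0.1 kcal/mol (sizes only); eight in ten differences change by 0.2 kcal/mol at most; 10 pairs can be ranked at M06-2X/def2-TZVP, and at ωB97M-V/def2-TZVP the ranking is unchanged in 9, reversed in none and lost, as too close, in 1; that count includes this pair.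

If a further pair from the class is to be judged, take the difference as it stands at M06-2X/def2-TZVP and use that value at ωB97M-V/def2-TZVP: eight pairs out of ten stay within 0.2 kcal/mol; the lower member stays the lower in 9 of 10 pairs that can be ranked; single reaction energies are shifted no more than differences in this class: 0.1 kcal/mol against 0.1 kcal/mol in the median; what is measured is the change of level, not the error of either level.

The rule holds exactly here: the difference is the same to the tenth at both settings; and the difluoromethyl member keeps the lower reaction energy from M06-2X/def2-TZVP to ωB97M-V/def2-TZVP.

How often such an estimate holds was counted on some computed cases of the class; for further cases it may hold less often.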